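`CC(=O)[CH:8]=[N+:9]=[N-:7].c1ccc([C:2]#[CH:5])nc1`

Study notes, diazo plus alkyne, written so I can redo this from the structures alone. Start with what hangs on the reacting atoms. C8 carries an acetyl group and one hydrogen, and it is doubly bonded to N9. N9 carries the formal positive charge, and N7, at the open end of the diazo unit, carries the formal negative charge. On the alkyne, C2 is the inner carbon: it bears a pyridine ring, attached through the ring carbon next to the ring nitrogen. C5 is the terminal carbon and keeps its one hydrogen. C8 with its acetyl group and C2 with its pyridine ring end up as neighbours in the drawn product. The reaction as drawn: `CC(=O)[CH:8]=[N+:9]=[N-:7].c1ccc([C:2]#[CH:5])nc1>>CC(=O)[C@H:8]1[N:9]=[N:7][CH:5]=[C:2]1c1ccccn1`.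

The step drawn here, read from left to right, is a 1,3-dipolar cycloaddition of a diazo compound to an alkyne.

For the bond talk below, by bond order is meant the Wiberg bond order in the IAO basis. Two bonds form, C8-C2 and N7-C5. They close a ring of five atoms: C8, N9, N7, C5 and C2. C8-N9 drops to a single bond and C2-C5 drops to a double bond, with the pyridine ring still on C2 and the hydrogen still on C5. C8 ends up with four single bonds, to the acetyl group, its hydrogen, N9 and C2. One convention for what comes: unless the sentence names something else, read every energy as electronic energy at B3LYP-D3(BJ)/def2-SVP in the gas phase and every barrier as measured from the complex of the two partners.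

Where does the transition state lie? The transition state is reached at 34% of the stretch of the path in which the bonds change. Look at the pairs C8 and C2, N7 and C5 there. 34% into the stretch of the path in which the bonds change, the electronic energy at B3LYP-D3(BJ)/def2-SVP in the gas phase stands at 20.9 kcal/mol above the complex of the two partners; C8-C2 is 2.22 Å long (bond order 0.30), N7-C5 is 2.21 Å long (0.31). How high is the barrier? In the calculation the saddle point carries a barrier that comes to 20.9 kcal/mol above the complex of the two partners, in electronic energy at B3LYP-D3(BJ)/def2-SVP in the gas phase. Beside it stands a barrier that comes to 23.2 kcal/mol above the complex of the two partners, in electronic energy at ωB97M-V/def2-TZVP//B3LYP-D3(BJ)/def2-SVP in the gas phase. How far have the bond changes come at the transition state? Judged by how far the bond changes have come at the transition state, 28% on average (under 40% early, over 60% late), the transition state is early; the per cent of the stretch says where it lies on the way, which is another measure. Along the path the bonds change in one stage.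

In the transition state the reacting atoms form a ring of five atoms, and the shape is s-trans: the non-reacting carbonyl group on C8 has its oxygen on the side of its bond to C8 away from the double bond C8-N9.

Then C8-C2 and N7-C5 once more. 96% into the stretch of the path in which the bonds change, the electronic energy at B3LYP-D3(BJ)/def2-SVP in the gas phase stands at 29.8 kcal/mol below the complex of the two partners; C8-C2 is 1.55 Å long (bond order 0.96), N7-C5 is 1.54 Å long (1.03). From the point at 96% of that stretch the energy has 12.0 kcal/mol yet to fall to the minimum at the product end of the path. For the whole step the calculation gives a -41.8 kcal/mol reaction energy between the minima at the two ends of the path, in electronic energy at B3LYP-D3(BJ)/def2-SVP in the gas phase.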